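How high is the barrier for this ring motion? Start with the drawing: `c1cccc(Cl)c1C[N:6]1[CH2:8][CH2:4][CH:7]([c:1]2[nH]nc(-c3ccc(Cl)cc3)[cH:3]2)[CH2:2][CH2:5]1`. The atoms to track run around the saturated ring as C4-C8-N6-C5-C2-C7, and C7 closes back onto C4. The pyrazole ring hangs off C7 through C1, a chlorophenyl group sits on the far side of that pyrazole, and the chlorobenzyl group sits on N6. The motion is a piperidine ring leaving its chair. In the chair, C1 on C7 is equatorial. The origin of coordinates and energies is a neural network potential named OrbMol v2.

The forecaster reached for the parent carbocycle, whose chair has to pass through a partly eclipsed, half-chair-like geometry on its way to a flexible twist form, paying mainly in torsional strain. Swapping one ring carbon for nitrogen N6 looked like a slight discount, as that atom carries fewer substituents and can invert to relieve strain along the path. The pyrazole group on C7 seemed able to find a pseudo-equatorial site in the twist form and rotate away from the hydrogens on C2 and C4, adding only a small penalty. The chlorobenzyl group on N6 was likewise taken to swing clear, and any contact between the aromatic rings in the folded form was judged minor. The forecaster therefore put the barrier a little under the carbocyclic value and placed the twist-boat product partway up that climb, still carrying some eclipsing and flagpole-like strain with nothing to compensate for it.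

Now for what the calculation found. Gas-phase electronic energy is meant, counted from the starting minimum. The path climbs over a 9.7 kcal/mol barrier. A single initial conformer lies behind the barrier. For the barrier the guess came to 10.0 kcal/mol, 0.3 kcal/mol too high. Next, the geometry along the path. The two minima are a chair and a boat-like form. The ring's puckering amplitude reads 0.54 Å in the transition state, against 0.53 Å in the chair and 0.72 Å in the boat-like form. A turn about C1-C7 comes with the motion. The potential approximates ωB97M-V with def2-TZVPD. Last, the end of the step. Counted from the start, the final form is 3.2 kcal/mol higher. For end minus start the guess was 5.2 kcal/mol, 2.0 kcal/mol too high. The final form then faces a return barrier of 6.5 kcal/mol. The other chair lies beyond this step and was not computed.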